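Both paths start from one kind of molecule, a six-membered ring with a single oxygen atom among its members and an ester group built into it. Its labelled structure is `CO[C:1]1=[CH:2][C@H:4](c2ccccc2)[O:7][C:6](=O)[CH2:8]1`. Going round the ring, C1 is bonded to C2 by a double bond, C2 to C4, C4 to O7, O7 to C6, C6 to C8, and C8 back to C1. C1 carries the methoxy group, C4 carries the phenyl group and C6 carries the carbonyl oxygen.

Both paths also make the same changes of bonds in a single step. On the E-alkene path the step is drawn as `CO[C:1]1=[CH:2][C@H:4](c2ccccc2)[O:7][C:6](=O)[CH2:8]1>>CO[C:1](/[CH:2]=[CH:4]/c1ccccc1)=[CH2:8].O=[C:6]=[O:7]`, on the Z-alkene path as `CO[C:1]1=[CH:2][C@@H:4](c2ccccc2)[O:7][C:6](=O)[CH2:8]1>>CO[C:1](/[CH:2]=[CH:4]\c1ccccc1)=[CH2:8].O=[C:6]=[O:7]`. The reactants in these drawings are mirror images, and either enantiomer can take either path. Two bonds break: C8-C6 breaks and C4-O7 breaks. C6 and O7 leave with the carbonyl oxygen as carbon dioxide. In the chain that remains, C8-C1 rises to a double bond, C2-C4 rises to a double bond and C1-C2 drops to a single bond. In the departing molecule, O7-C6 rises to a double bond. The methoxy group and the phenyl group stay on their carbons.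

What then separates the two paths? The name of the new alkene at C2-C4 does: one path ends in `C=C(/C=C/c1ccccc1)OC`, the E-alkene, the other in `C=C(/C=C\c1ccccc1)OC`, the Z-alkene. By bond order is meant the Wiberg bond order in the IAO basis, at B3LYP-D3(BJ)/def2-SVP. With that yardstick, three things are open. How far have the breaking bonds come at each transition state? How high is each barrier? And does any distance at the transition state go along with the barrier?

Begin with the E-alkene path. Its saddle point shows C8-C6 at 1.64 Å and C4-O7 at 2.16 Å at the E-alkene transition state. On average the two breaking bonds stand at 44% of their change in bond order. Of the two breaking bonds, which has moved on? C4-O7 is further along than C8-C6 at the E-alkene transition state.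

The same questions go to the Z-alkene path, whose saddle point has C8-C6 at 1.68 Å and C4-O7 at 2.28 Å at the Z-alkene transition state. On average the two breaking bonds stand at 50% of their change in bond order. And which of the two breaking bonds has moved on here? At the Z-alkene transition state, C4-O7 is further along than C8-C6.

How high is each barrier, then? The level is ωB97M-V/def2-TZVP//B3LYP-D3(BJ)/def2-SVP in the gas phase and the energies are given in electronic energy, unless something else is named; a barrier is counted from the reactant at its lowest located minimum. In the calculation, from the E-alkene path to the Z-alkene path the barrier in electronic energy above the reactant at its lowest located minimum at ωB97M-V/def2-TZVP//B3LYP-D3(BJ)/def2-SVP in the gas phase goes up by 7.0 kcal/mol, from 31.6 kcal/mol to 38.6 kcal/mol. The E-alkene path is favoured over the Z-alkene path, of the paths computed.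

Where do the two transition states differ in shape? At the breaking carbon-carbon bond, C8-C6 at the Z-alkene transition state, 1.68 Å, is longer than that bond at the E-alkene transition state, 1.64 Å. Where on the path do they stand? The transition state is central in both paths. And how evenly do the two breaking bonds move? The synchronicity at the Z-alkene transition state, 0.48, is larger than that at the E-alkene transition state, 0.42.

Do the ends of the paths differ as well? Each path ends at its own alkene beside one molecule of carbon dioxide, and the two alkenes differ at C2-C4 alone. The reaction energy in electronic energy between the separate, relaxed molecules of the two sides at ωB97M-V/def2-TZVP//B3LYP-D3(BJ)/def2-SVP in the gas phase on the E-alkene path, -0.1 kcal/mol, is lower than that on the Z-alkene path, 5.1 kcal/mol.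

One further pair of barriers stands beside the first. The barrier in electronic energy above the reactant at its lowest located minimum at B3LYP-D3(BJ)/def2-SVP in the gas phase on the Z-alkene path, 32.2 kcal/mol, is higher than that on the E-alkene path, 26.1 kcal/mol.

The remaining question concerns the breaking carbon-oxygen bond. C4-O7 at the Z-alkene transition state, 2.28 Å, is longer than that bond at the E-alkene transition state, 2.16 Å. Does the C4-O7 distance at the transition state go along with the barrier in this pair?

In this pair the lower barrier in electronic energy above the reactant at its lowest located minimum at ωB97M-V/def2-TZVP//B3LYP-D3(BJ)/def2-SVP in the gas phase goes with the shorter C4-O7 distance at the transition state.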